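The bonds that have to be made and broken can be read from the labels of `c1cc([C:6](c2ccncc2)=[O+:3][O-:4])ccn1.[OH2:8]>>c1cc([C:6](c2ccncc2)([O:3][OH:4])[OH:8])ccn1`. As drawn, from left to right, this step is an addition of the O-H bond of a single water or alcohol molecule across a carbonyl oxide, computed in the gas phase. C6-O8 forms and O4-H8 forms, while O8-H8 breaks: H8 passes from O8 to O4. C6-O3 drops to a single bond.

Two molecules stand on the left. The carbonyl oxide `[O-:4][O+:3]=[C:6](c1ccncc1)c1ccncc1` has C6 at its centre, and C6 has three neighbours: O3, joined to it by a double bond, and a ring carbon of each of two pyridine rings. Each of these rings has six atoms, one of them a nitrogen, and is joined to C6 through the ring carbon opposite that nitrogen. O3 bears a formal positive charge and is bonded to O4, a terminal oxygen with a formal negative charge and no hydrogen on it. C6 carries no hydrogen either. The partner is water, `[OH2:8]`, in which O8 holds H8 and a second hydrogen.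

One molecule stands on the right, `[OH:4][O:3][C:6]([OH:8])(c1ccncc1)c1ccncc1`, and it has no formal charges. C6 has four neighbours here: O3, O8 and the two ring carbons. O3 and O4 with H8 make up a hydroperoxy group on C6, and O8 with its remaining hydrogen makes up a hydroxyl group on the same carbon.

One set of geometries, optimised at B3LYP-D3(BJ)/def2-SVP, serves both levels; by reaction energy is meant the difference between the separate, relaxed molecules of the two sides; all energies are electronic energies in the gas phase. For this step the calculation gives a reaction energy of -43.4 kcal/mol at B3LYP-D3(BJ)/def2-SVP and of -34.6 kcal/mol at B3LYP-D3(BJ)/def2-TZVP; the shift is +8.8 kcal/mol. Among the 95 steps counted for this class, the same change of level shifts the reaction energy by +8.8 kcal/mol in the median, by +6.6 kcal/mol to +10.3 kcal/mol in eight of ten; among those counted, this step lies inside that span. For a further step of this class, add 8.8 kcal/mol to its reaction energy at B3LYP-D3(BJ)/def2-SVP to estimate the one at B3LYP-D3(BJ)/def2-TZVP, allowing 2.2 kcal/mol (how far that span reaches from its median); that margin is on the change of level alone. Worked on this step, -43.4 kcal/mol plus 8.8 kcal/mol makes -34.6 kcal/mol: the value at B3LYP-D3(BJ)/def2-TZVP, to the tenth. On the same geometries the more reliable ωB97M-V/def2-TZVP gives this step a reaction energy of -46.2 kcal/mol.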